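`CC(C)O[C@@H:9]1[CH2:2][CH:3]=[N:5]1`

Each reactant is a four-membered ring of C9, C2, C3 and N5, with a double bond between C3 and N5. C2 is the ring methylene, and C9 is the ring carbon joined to both C2 and N5. The two reactants differ in the one group on C9. In the isopropoxy member `CC(C)O[C@@H:9]1[CH2:2][CH:3]=[N:5]1` that carbon carries an oxygen, and in the 4-fluorophenyl member `Fc1ccc([C@@H:9]2[CH2:2][CH:3]=[N:5]2)cc1` it carries an aryl carbon, with the fluorine across the benzene ring from that point of attachment. The varied group therefore stands directly on a reacting atom. C2-C9 breaks and the ring opens. N5-C9 rises to a double bond, C3-N5 drops to a single bond, and C2-C3 rises to a double bond. The products are the open chains `[CH2:2]=[CH:3]/[N:5]=[CH:9]/OC(C)C` and `[CH2:2]=[CH:3]/[N:5]=[CH:9]/c1ccc(F)cc1`, each with the group still on C9.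

From the structures one would expect the group on the breaking carbon to matter greatly. A lone pair on the oxygen should feed electron density into the breaking bond at the transition state. The forecaster reasoned that oxygen and nitrogen together on C9 would weaken C2-C9 already in the reactant. The forecaster argued that the oxygen-carbon-nitrogen conjugation of the product would be partly present at the transition state. The aryl group would be a weaker participant, able to conjugate with the forming double bond, and its fluorine was expected to be too remote to count. The forecaster expected the isopropoxy member to have the lower barrier, and it guessed a definite size for the gap.

The level is ωB97M-V/def2-TZVP//B3LYP-D3(BJ)/def2-SVP in the gas phase and the energies are given in electronic energy, unless something else is named; a barrier is counted from the reactant at its lowest located minimum. The blind forecast that the isopropoxy member would have the lower barrier holds: the barrier in electronic energy above the reactant at its lowest located minimum at ωB97M-V/def2-TZVP//B3LYP-D3(BJ)/def2-SVP in the gas phase for the isopropoxy member, 23.4 kcal/mol, is lower than that for the 4-fluorophenyl member, 29.4 kcal/mol. On the size of the gap, the blind forecast of 6.0 kcal/mol for the gap by which the isopropoxy member would lie below the other, both barriers taken in electronic energy above the reactant at its lowest located minimum at ωB97M-V/def2-TZVP//B3LYP-D3(BJ)/def2-SVP in the gas phase, came out exactly right, which counts as a hit. Put as one difference between the members, the barrier in electronic energy above the reactant at its lowest located minimum at ωB97M-V/def2-TZVP//B3LYP-D3(BJ)/def2-SVP in the gas phase of the isopropoxy member lies 6.0 kcal/mol below that of the 4-fluorophenyl member.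

The group stands on C9. The bond to ask about next is C2-C9, the bond that opens the ring. Charges are IAO charges and bond orders are Wiberg bond orders in the IAO basis, at B3LYP-D3(BJ)/def2-SVP. Along this breaking bond, C2-C9 at the transition state of the 4-fluorophenyl member, 2.09 Å, is longer than that bond at the transition state of the isopropoxy member, 2.04 Å. The transition state is central in both members.

Now the two atoms of that bond, beginning with the one that carries the group. The charge on C9 at the transition state of the isopropoxy member, 0.22 e, is more positive than that at the transition state of the 4-fluorophenyl member, 0.03 e. At the methylene end, the charge on C2 at the transition state of the isopropoxy member, -0.40 e, is more negative than that at the transition state of the 4-fluorophenyl member, -0.35 e.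

The step ends at the open chains. The reaction energy in electronic energy between the separate, relaxed molecules of the two sides at ωB97M-V/def2-TZVP//B3LYP-D3(BJ)/def2-SVP in the gas phase for the 4-fluorophenyl member, -9.6 kcal/mol, is higher than that for the isopropoxy member, -15.6 kcal/mol. At the geometry's own level, the barrier in electronic energy above the reactant at its lowest located minimum at B3LYP-D3(BJ)/def2-SVP in the gas phase for the 4-fluorophenyl member, 25.5 kcal/mol, is higher than that for the isopropoxy member, 20.6 kcal/mol.

Does the charge on C2 at the transition state go along with the barrier in this pair?

In this pair the lower barrier in electronic energy above the reactant at its lowest located minimum at ωB97M-V/def2-TZVP//B3LYP-D3(BJ)/def2-SVP in the gas phase goes with the more negative charge on C2 at the transition state.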